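The reactant is an open chain: an acetate ester whose single-bonded oxygen sits on a carbon-carbon double bond. One alkene carbon carries that oxygen and an amino group, the other a hydrogen and a hydroxyl group. The whole change is `C[C:9](O/[C:5](N)=[CH:1]/O)=[O:6]>>C[C@:9]12O[C@@:5]1(N)[C@H:1](O)[O:6]2`. Two bonds form, C9-C5 and C1-O6, and the product holds a three-membered and a four-membered ring that share one bond.

In e, and in the order reactant end of the path, transition state, product end, the labelled atoms bear these IAO charges, at B3LYP-D3(BJ)/def2-SVP: C5 0.25, 0.15, 0.24; C1 -0.08, 0.26, 0.27; O6 -0.43, -0.62, -0.44; C9 0.52, 0.48, 0.40.

O6 is the carbonyl oxygen of the acetate group, bonded in the reactant to C9 alone. In the calculation, at the transition state O6 is more negative than at the reactant end of the path, by 0.19 e, and than at the product end, by 0.18 e.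

C1 is the alkene carbon that carries the hydrogen and the hydroxyl group, and O6 becomes its new neighbour. By the computed charges, the largest shift toward positive charge among the labelled atoms on the way to the transition state is C1's: 0.34 e.

Signs left aside, there is more charge on the labelled atoms at the transition state than at the reactant end of the path or at the product end.

Again reactant end, transition state, product end of the path: the Wiberg orders (IAO basis, at B3LYP-D3(BJ)/def2-SVP) of the bonds that change: C9-C5 0.00, 0.64, 0.94; C1-O6 0.03, 0.24, 0.90; C5-C1 1.69, 1.08, 0.92; C9-O6 1.80, 1.33, 0.94.

C9-C5 joins the carbonyl carbon of the acetate to the alkene carbon with the amino group, two atoms that the ester oxygen links in the reactant, and this bond closes the three-membered ring. C1-O6 closes the four-membered ring. As to these two bonds, among the bonds that form or break the one furthest along at the transition state is C9-C5, which forms, at 68% of its change in bond order; the one least far along is C1-O6, which forms, at 24%.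

Added up over the changing bonds that end at one atom, the Wiberg orders at the reactant end of the path, at the transition state and at the product end come to: O6 (C1-O6 and C9-O6): 1.83, 1.57, 1.84, lowest at the transition state; C1 (C1-O6 and C5-C1): 1.72, 1.32, 1.82, lowest at the transition state.

Of every 100 labelled atoms, in the steps computed for this set as this one was, that have two or more changing bonds and are more negative at the transition state than at either end of the path, the sum of these bonds' orders is lowest at the transition state, by 0.10 or more against both ends, in 95, neither lowest nor highest by that much in 5, and highest in 0; O6 is one of the 95 with the lowest sum at the transition state.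

For the ring of four reacting atoms, C9, C5, C1 and O6, the calculation gives a 68.5 kcal/mol barrier in electronic energy above the minimum at the reactant end of the path at ωB97M-V/def2-TZVP//B3LYP-D3(BJ)/def2-SVP in the gas phase.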